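How high is the barrier of this step, when one saddle point can be quoted as several different numbers?

Let us begin with the drawing, before any number: `CS(=O)(=O)[N:6]=[N+:3]=[N-:2].CC(C)(C)OC[C:9]#[CH:8]>>CC(C)(C)OC[c:9]1[n:6](S(C)(=O)=O)[n:3][n:2][cH:8]1`. N6 of the azide carries the methanesulfonyl group, and N2 is the free end of the azide chain. C8 of the alkyne is the terminal carbon and bears a hydrogen. C9 carries the methylene, which leads through an oxygen to the tert-butyl group. Two bonds form, N6-C9 and N2-C8. The product is drawn with a five-membered ring. As drawn, from left to right, this step is a 1,3-dipolar cycloaddition of an azide to an alkyne.

Now, what might one guess from these structures alone? The forecaster reasoned that the methanesulfonyl group on N6 would withdraw electrons strongly. It reasoned that this azide should then be much more reactive toward an ordinary alkyne than an alkyl azide. The forecaster judged that the ether oxygen would perturb the alkyne only weakly. The forecaster expected a barrier somewhat below that of an alkyl azide adding to an alkyne. The forecaster reasoned that trading two pi bonds for two sigma bonds in a new ring should release much energy. It thought that the sulfonyl group on a ring nitrogen would make the product a little less stabilised than an alkyl-substituted one. The reaction energy should still be strongly negative.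

Before any height can be quoted, we need a convention: energies are given in electronic energy at ωB97M-V/def2-TZVP//B3LYP-D3(BJ)/def2-SVP in the gas phase, unless something else is named, and a barrier is counted from the separated molecules. On that footing the calculation gives a barrier of 16.6 kcal/mol in electronic energy above the separated molecules at ωB97M-V/def2-TZVP//B3LYP-D3(BJ)/def2-SVP in the gas phase. The blind forecast of 22.0 kcal/mol for the barrier in electronic energy above the separated molecules at ωB97M-V/def2-TZVP//B3LYP-D3(BJ)/def2-SVP in the gas phase came out 5.4 kcal/mol too high.

Next, keep the geometries fixed and change only the method. Every number in the following list belongs to the same saddle point. With the saddle point and the minima on both sides kept as optimised at B3LYP-D3(BJ)/def2-SVP, the barrier in electronic energy above the separated molecules in the gas phase comes to 6.0 kcal/mol at B3LYP-D3(BJ)/def2-SVP, 13.8 kcal/mol at B3LYP-D3(BJ)/def2-TZVP, 19.8 kcal/mol at M06-2X/def2-TZVP, 11.3 kcal/mol at ωB97X-D/def2-SVP and 16.6 kcal/mol at ωB97M-V/def2-TZVP.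

You can also read these as shifts from the level of the geometry. First, in electronic energy in the gas phase, the change from B3LYP-D3(BJ)/def2-SVP to B3LYP-D3(BJ)/def2-TZVP//B3LYP-D3(BJ)/def2-SVP raises the barrier, counted from the separated molecules, by 7.8 kcal/mol. Next, in electronic energy in the gas phase, the change from B3LYP-D3(BJ)/def2-SVP to ωB97X-D/def2-SVP//B3LYP-D3(BJ)/def2-SVP raises the barrier, counted from the separated molecules, by 5.2 kcal/mol. Third, in electronic energy in the gas phase, the change from B3LYP-D3(BJ)/def2-SVP to M06-2X/def2-TZVP//B3LYP-D3(BJ)/def2-SVP raises the barrier, counted from the separated molecules, by 13.8 kcal/mol.

The medium is the remaining thing to vary. Going from the gas phase to a conductor-like polarizable continuum model of toluene at B3LYP-D3(BJ)/def2-SVP, in electronic energy, raises the barrier, counted from the separated molecules, by 2.2 kcal/mol. The second medium completes the set: going from the gas phase to a conductor-like polarizable continuum model of acetonitrile at B3LYP-D3(BJ)/def2-SVP, in electronic energy, raises the barrier, counted from the separated molecules, by 3.8 kcal/mol.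

That leaves the question of where the step leads. The computed path ends with a reaction energy in electronic energy between the minima at the two ends of the path at ωB97M-V/def2-TZVP//B3LYP-D3(BJ)/def2-SVP in the gas phase that comes to -56.6 kcal/mol. The geometry's own level has a reaction energy in electronic energy between the minima at the two ends of the path at B3LYP-D3(BJ)/def2-SVP in the gas phase that comes to -56.8 kcal/mol. The separate molecules give a reaction energy in electronic energy between the separate, relaxed molecules of the two sides at ωB97M-V/def2-TZVP//B3LYP-D3(BJ)/def2-SVP in the gas phase that comes to -68.3 kcal/mol. The blind forecast of -52.0 kcal/mol for the reaction energy in electronic energy between the separate, relaxed molecules of the two sides at ωB97M-V/def2-TZVP//B3LYP-D3(BJ)/def2-SVP in the gas phase came out 16.3 kcal/mol too high.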